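`Fc1c(F)c(F)c([C@H:4]2[CH2:7][CH:3]=[N:1]2)c(F)c1F`

A pentafluorophenyl group sits on C4 in the reaction as drawn, `Fc1c(F)c(F)c([C@H:4]2[CH2:7][CH:3]=[N:1]2)c(F)c1F>>Fc1c(F)c(F)c(/[CH:4]=[N:1]/[CH:3]=[CH2:7])c(F)c1F`. C4 is a ring atom: it is bonded to N1 and to the methylene carbon C7, and it carries one hydrogen besides the fluorinated group. C3, the remaining ring carbon, holds one hydrogen and stands doubly bonded to N1. The ring of the reactant has four atoms: N1, C3, C7 and C4. On the product side there is an open chain that runs from the fluorinated group through C4, N1 and C3 to C7, and it has two double bonds. The drawing therefore demands the following changes. C7-C4 breaks. C7-C3 rises to a double bond, N1-C4 rises to a double bond, and C3-N1 drops to a single bond.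

As drawn, from left to right, this step is a four-electron ring opening of a 1-azetine.

The structures settle which bonds change and leave the energies open. How high is the saddle point above the reactant, and how far does that number differ from level to level? What reaction energy stands beside each barrier? The saddle point and the minima on both sides were optimised at B3LYP-D3(BJ)/def2-SVP, and every other level in this discussion is a single point on those geometries. As the convention for this case, the level is B3LYP-D3(BJ)/def2-SVP in the gas phase and the energies are given in electronic energy, unless something else is named; a barrier is counted from the reactant at its lowest located minimum.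

For the step as optimised, the calculation gives a barrier in electronic energy above the reactant at its lowest located minimum at B3LYP-D3(BJ)/def2-SVP in the gas phase that comes to 28.5 kcal/mol. The single points begin with a barrier in electronic energy above the reactant at its lowest located minimum at B3LYP/6-31G(d)//B3LYP-D3(BJ)/def2-SVP in the gas phase that comes to 28.9 kcal/mol. The series continues with a barrier in electronic energy above the reactant at its lowest located minimum at B3LYP-D3(BJ)/def2-TZVP//B3LYP-D3(BJ)/def2-SVP in the gas phase that comes to 27.0 kcal/mol. Another functional on that basis set yields a barrier in electronic energy above the reactant at its lowest located minimum at PBE0-D3(BJ)/def2-TZVP//B3LYP-D3(BJ)/def2-SVP in the gas phase that comes to 30.2 kcal/mol. The series closes with a barrier in electronic energy above the reactant at its lowest located minimum at ωB97M-V/def2-TZVP//B3LYP-D3(BJ)/def2-SVP in the gas phase that comes to 32.5 kcal/mol.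

Now the reaction energies, in the same order of levels. The starting entry is a reaction energy in electronic energy between the separate, relaxed molecules of the two sides at B3LYP-D3(BJ)/def2-SVP in the gas phase that comes to -12.1 kcal/mol. Beside it stands a reaction energy in electronic energy between the separate, relaxed molecules of the two sides at B3LYP/6-31G(d)//B3LYP-D3(BJ)/def2-SVP in the gas phase that comes to -11.9 kcal/mol. The third entry is a reaction energy in electronic energy between the separate, relaxed molecules of the two sides at B3LYP-D3(BJ)/def2-TZVP//B3LYP-D3(BJ)/def2-SVP in the gas phase that comes to -13.4 kcal/mol. The fourth is a reaction energy in electronic energy between the separate, relaxed molecules of the two sides at PBE0-D3(BJ)/def2-TZVP//B3LYP-D3(BJ)/def2-SVP in the gas phase that comes to -7.4 kcal/mol. The series ends with a reaction energy in electronic energy between the separate, relaxed molecules of the two sides at ωB97M-V/def2-TZVP//B3LYP-D3(BJ)/def2-SVP in the gas phase that comes to -5.5 kcal/mol.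

What, then, is the shift of the barrier at each single point, set against the level of the geometry? For the first single point, going from B3LYP-D3(BJ)/def2-SVP to B3LYP/6-31G(d)//B3LYP-D3(BJ)/def2-SVP, in electronic energy in the gas phase, moves the barrier, counted from the reactant at its lowest located minimum, by 0.4 kcal/mol, which counts as about the same. For the second, going from B3LYP-D3(BJ)/def2-SVP to B3LYP-D3(BJ)/def2-TZVP//B3LYP-D3(BJ)/def2-SVP, in electronic energy in the gas phase, lowers the barrier, counted from the reactant at its lowest located minimum, by 1.5 kcal/mol. For the third, going from B3LYP-D3(BJ)/def2-SVP to PBE0-D3(BJ)/def2-TZVP//B3LYP-D3(BJ)/def2-SVP, in electronic energy in the gas phase, raises the barrier, counted from the reactant at its lowest located minimum, by 1.7 kcal/mol. For the fourth, going from B3LYP-D3(BJ)/def2-SVP to ωB97M-V/def2-TZVP//B3LYP-D3(BJ)/def2-SVP, in electronic energy in the gas phase, raises the barrier, counted from the reactant at its lowest located minimum, by 4.0 kcal/mol.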